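When we change one group on this molecule and leave everything around it alone, what else moves along with the barrier to closing the ring?

Let us put the propyl member on the board: `CCC[C:8]([C-:1](C(F)(F)F)[N+:9](C)=[CH2:5])=[O:6]>>CCC[C:8]1=[C:1](C(F)(F)F)[N:9](C)[CH2:5][O:6]1`. We read the left side atom by atom. C1 carries a formal negative charge and N9 a formal positive charge. N9 is doubly bonded to the methylene carbon C5 and also holds a methyl group. C1 is bonded to N9, to a trifluoromethyl group and to the carbonyl carbon C8, and O6 is the carbonyl oxygen on C8. C5 and O6 have no bond between them on the left, and the chain has its two ends free to meet.

On the right the chain has closed. C5-O6 forms. C1-C8 rises to a double bond. N9-C5 drops to a single bond, and C8-O6 drops to a single bond as well. The formal charges have gone. The product is drawn with a five-membered ring of one nitrogen, one oxygen and three carbons. Every one of the twelve members makes this same change, with the same labels on the same atoms.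

What differs between them? Only the group on C8, the one that stays outside the new ring. A single atom, C8, stands between that group and O6, so the variation sits close to the new bond without being part of it. For contrast with the propyl member, here are the two ends of the trifluoromethyl member, the reactant `C=[N+](C)[C-](C(=O)C(F)(F)F)C(F)(F)F` and the product `CN1COC(C(F)(F)F)=C1C(F)(F)F`.

We can sort the twelve on the board by what is drawn. Methyl, propyl and isopropyl are saturated open chains. Cyclopropyl, cyclobutyl and cyclopentyl end in a carbon ring. Methoxymethyl and acetoxymethyl have an oxygen directly on the methylene next to the carbonyl carbon. In (methoxycarbonyl)methyl and cyanomethyl that methylene holds an ester group or a cyano group through carbon. Difluoromethyl and trifluoromethyl have fluorine on the carbon attached to the carbonyl carbon. Do these columns stand apart from one another once energies come in? Do the rings differ from the chains?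

Now we need energies, and what follows is electronic energy at ωB97M-V/def2-TZVP on geometries from B3LYP-D3(BJ)/def2-SVP in the gas phase, with each barrier counted from the reactant at its lowest located minimum, wherever nothing else is named. We take the members in pairs, drawn from different columns. Set a chain beside a ring, and the barrier in electronic energy above the reactant at its lowest located minimum at ωB97M-V/def2-TZVP//B3LYP-D3(BJ)/def2-SVP in the gas phase for the propyl member, 1.3 kcal/mol, and that for the cyclobutyl member, 1.8 kcal/mol, are about the same. Take a ring and a group with fluorine on it, and the barrier in electronic energy above the reactant at its lowest located minimum at ωB97M-V/def2-TZVP//B3LYP-D3(BJ)/def2-SVP in the gas phase for the difluoromethyl member, 3.2 kcal/mol, is higher than that for the cyclopropyl member, 1.5 kcal/mol. Across the ester column and the fluorine column, the barrier in electronic energy above the reactant at its lowest located minimum at ωB97M-V/def2-TZVP//B3LYP-D3(BJ)/def2-SVP in the gas phase for the (methoxycarbonyl)methyl member, 1.6 kcal/mol, is lower than that for the trifluoromethyl member, 3.3 kcal/mol. For a branched chain and the cyano group, the barrier in electronic energy above the reactant at its lowest located minimum at ωB97M-V/def2-TZVP//B3LYP-D3(BJ)/def2-SVP in the gas phase for the isopropyl member, 1.4 kcal/mol, is lower than that for the cyanomethyl member, 3.2 kcal/mol. With an oxygen on the methylene against a ring, the barrier in electronic energy above the reactant at its lowest located minimum at ωB97M-V/def2-TZVP//B3LYP-D3(BJ)/def2-SVP in the gas phase for the acetoxymethyl member, 1.6 kcal/mol, and that for the cyclopentyl member, 1.7 kcal/mol, are about the same. For the ether oxygen and the plain chain, the barrier in electronic energy above the reactant at its lowest located minimum at ωB97M-V/def2-TZVP//B3LYP-D3(BJ)/def2-SVP in the gas phase for the methoxymethyl member, 2.4 kcal/mol, and that for the methyl member, 1.9 kcal/mol, are about the same. Stepping back from the pairs, the calculation has a range of 2.0 kcal/mol between the lowest and the highest value of the barrier in electronic energy above the reactant at its lowest located minimum at ωB97M-V/def2-TZVP//B3LYP-D3(BJ)/def2-SVP in the gas phase in the series.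

So we have our barriers on the board, and we can ask about one other quantity at a time. We begin with the two ends of the path: the open reactant and the closed ring, and the energy between them. For the twelve closures, in rising order of the reaction energy in electronic energy between the reactant and the product, each at its lowest located minimum at ωB97M-V/def2-TZVP//B3LYP-D3(BJ)/def2-SVP in the gas phase: the cyclopentyl member, -17.7 kcal/mol, and the isopropyl member, -17.7 kcal/mol, and the methyl member, -17.7 kcal/mol, and the cyclobutyl member, -17.5 kcal/mol, and the propyl member, -17.5 kcal/mol, and the cyclopropyl member, -16.7 kcal/mol, about the same; the acetoxymethyl member, -15.6 kcal/mol, and the methoxymethyl member, -15.4 kcal/mol, and the (methoxycarbonyl)methyl member, -14.8 kcal/mol, about the same; the cyanomethyl member, -13.6 kcal/mol, and the difluoromethyl member, -13.5 kcal/mol, and the trifluoromethyl member, -13.1 kcal/mol, about the same.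

Does the reaction energy go along with the barrier here?

Among the twelve members, in every pair that differs in both, the lower barrier in electronic energy above the reactant at its lowest located minimum at ωB97M-V/def2-TZVP//B3LYP-D3(BJ)/def2-SVP in the gas phase goes with the lower reaction energy between the reactant and the product, each at its lowest located minimum.

Next we walk up to the saddle point itself and look at the one bond that is being made. How far has it come there? When we speak of how far a bond has come, by bond order is meant the Wiberg bond order in the IAO basis, at B3LYP-D3(BJ)/def2-SVP. Over the whole group, the transition state is early in all twelve members. We pick one member from the chains and one from the fluorine column, and C5-O6 has made 29% of its change in bond order at the transition state of the methyl member, while C5-O6 has made 34% of its change in bond order at the transition state of the trifluoromethyl member.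

That leaves the plain geometry, which we can write up column by column. Among the chains the optimised structures have a C5-O6 distance of 2.08 Å at the transition state of the methyl member, a C5-O6 distance of 2.07 Å at the transition state of the propyl member and a C5-O6 distance of 2.07 Å at the transition state of the isopropyl member. The carbon rings come with a C5-O6 distance of 2.05 Å at the transition state of the cyclopropyl member, a C5-O6 distance of 2.05 Å at the transition state of the cyclobutyl member and a C5-O6 distance of 2.05 Å at the transition state of the cyclopentyl member. With oxygen on the methylene we find a C5-O6 distance of 2.06 Å at the transition state of the methoxymethyl member and a C5-O6 distance of 2.06 Å at the transition state of the acetoxymethyl member. The ester and cyano column has a C5-O6 distance of 2.03 Å at the transition state of the (methoxycarbonyl)methyl member and a C5-O6 distance of 2.01 Å at the transition state of the cyanomethyl member. The fluorine column has a C5-O6 distance of 2.03 Å at the transition state of the difluoromethyl member and a C5-O6 distance of 2.01 Å at the transition state of the trifluoromethyl member.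

And does the distance at the transition state go along with the barrier?

Among the twelve members, in every pair that differs in both, the lower barrier in electronic energy above the reactant at its lowest located minimum at ωB97M-V/def2-TZVP//B3LYP-D3(BJ)/def2-SVP in the gas phase goes with the longer C5-O6 distance at the transition state; in eight further pairs the barrier differs though that distance does not.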